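In `c1ccc(cc1)C#Cn1c(ncc1)[C:8]#[CH:6].c1([N:1]=[N+:3]=[N-:4])ccc(OC)cc1>>c1c(cccc1)C#Cn1c(ncc1)-[c:8]1[cH:6][n:1]([n:3][n:4]1)-c1ccc(cc1)OC`, which of the new carbon-nitrogen bonds stands shorter at the transition state? The drawing shows a cycloaddition of an azide to a terminal alkyne that gives the 1,4-triazole. In the substrate, C6 is the terminal alkyne carbon, which carries the hydrogen, and C8 is the inner alkyne carbon, bonded to a ring carbon of the imidazole. That imidazole carries a second triple bond on a ring nitrogen, with a phenyl group at its other end, and this group appears unchanged in the product. In the anisyl azide, N1 carries the aryl ring, N3 is the central nitrogen and N4 the terminal one. C6-N1 forms and C8-N4 forms. The product holds a five-membered triazole ring. In that product, C6 keeps its hydrogen and lies between N1 and C8. The C6-C8 unit is drawn as a triple bond in the substrate and is part of the ring in the product; the azide chain N1, N3, N4 is part of that ring as well. The source of the energies and structures is OrbMol v2, which is a neural network potential. The potential approximates ωB97M-V with def2-TZVPD. Energies and geometries both carry a correction from a small network taught on related steps at the potential's target DFT level.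

The two ends of the alkyne carry different groups, a hydrogen on C6 and the imidazole ring on C8. How long are the new bonds at the saddle point, set beside their lengths in the product? C6-N1 in the transition state, 2.06 Å, is shorter than C8-N4, 2.21 Å. For comparison, the computation returns a C6-N1 separation of 1.35 Å in the path's last minimum and C8-N4 at 1.36 Å at the end of the path. Wiberg bond orders and charges stem from GFN2-xTB. The new bonds carry a C6-N1 bond order of 0.28 at the transition state and a C8-N4 bond order of 0.24. What of the bonds inside each partner, whose order goes down between the reactants and the product? C6 and C8 share a C6-C8 bond order of 2.52. The azide chain has an N1-N3 bond order of 1.42 and an N3-N4 bond order of 2.11.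

How high does the barrier lie, and where does the step stop? Barriers count from the separate molecules, as gas-phase electronic energy. This step has a 16.9 kcal/mol barrier. The balance of the step is an energy change of -73.2 kcal/mol, between the separated, relaxed molecules of both sides. One starting conformer stands behind the barrier.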